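In `O[C:1](O)=[O:8].C[NH:5][CH:3](C)C>>C[NH:5][C:1](O)(O)[O:8][CH:3](C)C`, the bonds to be made are N5-C1 and C3-O8, and the bond to be broken is C3-N5. C1-O8 drops to a single bond in the same step. The steps of its class are taken from two public data sets and computed anew: those in which the same pattern of bonds between the same elements forms, breaks and changes in order. The acid `O[C:1](O)=[O:8]` is carbonic acid: C1 is its one carbon, O8 is doubly bonded to it, and two hydroxyl groups stand on it. The partner `C[NH:5][CH:3](C)C` is a secondary amine. N5 bears a methyl group, one hydrogen and C3, and C3 is the methine carbon of an isopropyl group, with two methyl groups and one hydrogen besides N5. Neither molecule carries a formal charge, and the product as drawn carries none. No bond to hydrogen forms or breaks as drawn. The two methyl groups on C3, the methyl group on N5 and the two hydroxyl groups on C1 take no part in the bond changes. Counted by neighbours, N5 has three on both sides of the arrow and C3 has four, each with one partner exchanged: C3 for C1 at N5, and N5 for O8 at C3. No fragment is lost as drawn: every atom of both molecules stands in the one product. At the saddle point the reacting atoms C1, N5, C3 and O8 form a ring of four atoms, and its four sides are the four bonds that change. New in the product are a carbon, C1, bearing one nitrogen and three oxygens, and an isopropyl ether link at O8. On geometries from B3LYP-D3(BJ)/def2-SVP throughout: electronic energies in the gas phase, with barriers from the separated molecules. This step's barrier is 72.9 kcal/mol at M06-2X/def2-TZVP and 70.5 kcal/mol at ωB97M-V/def2-TZVP: it moves by -2.4 kcal/mol. The 121 steps of its class computed alike show -1.0 kcal/mol in the median for that change, eight of ten between -2.4 kcal/mol and -0.1 kcal/mol: this step lies at the lower edge of that span. A next step of this class computed alike: its barrier at M06-2X/def2-TZVP plus the class's median, give or take 1.4 kcal/mol, is what to expect at ωB97M-V/def2-TZVP: it held in eight of ten or more of these steps. This step's own sum, 71.9 kcal/mol, misses its barrier at ωB97M-V/def2-TZVP by 1.4 kcal/mol: within the allowance; with nothing added the two barriers lie 2.4 kcal/mol apart; this step is itself among the 121 steps counted.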